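Question: what happens to each bond in the step `CS(=O)(=O)[N:8]=[N+:7]=[N-:1].C1CC([CH:5]=[CH2:9])C1>>CS(=O)(=O)[N:8]1[N:7]=[N:1][C@H:5](C2CCC2)[CH2:9]1`, and how high is its barrier?

N8 carries the sulfonyl group, whose sulfur also holds a methyl group. Next to N8 stands N7, the middle atom of a chain of three nitrogens, and the chain ends at N1, which carries no substituent. C5 and C9 are the two carbons of the double bond: C5 carries a hydrogen and the cyclobutyl group, and C9 is a methylene end. Partner A is `CS(=O)(=O)[N:8]=[N+:7]=[N-:1]`, which bears N1, N7 and N8, and partner B is `[CH2:9]=[CH:5]C1CCC1`, which bears C5 and C9. The new connections join the end atoms of the nitrogen chain to the two alkene carbons: N8-C9 forms, N1-C5 forms, and a ring of five atoms closes. In the same step, N8-N7 drops to a single bond and C9-C5 drops to a single bond.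

As drawn, from left to right, this step is a 1,3-dipolar cycloaddition of an azide to an alkene.

How long are the new bonds at the saddle point? The optimised structure has 2.16 Å for N8-C9 and 2.16 Å for N1-C5 at the transition state, against N8-C9 measuring 1.48 Å at the product end of the path and N1-C5 measuring 1.49 Å. By bond order is meant the Wiberg bond order in the IAO basis, by charge the IAO charge, at B3LYP-D3(BJ)/def2-SVP. How far has each new bond come? The transition state shows an N8-C9 bond order of 0.32 at the transition state and an N1-C5 bond order of 0.35. The two forming bonds have made 34% of their change in bond order on average, and the calculation assigns a synchronicity of 0.96 at the transition state. Among the bonds already present, the same structure has an N8-N7 bond order of 1.34 at the transition state, a C9-C5 bond order of 1.55 and an N7-N1 bond order of 2.15. Where between reactants and product does this point lie? This is an early transition state, and the path runs in one stage.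

Which partner gives electrons? Partner B has given up 0.13 e of charge at the transition state, and partner A has taken up 0.13 e of charge at the transition state.

Energies come next. Unless the sentence names something else, read every energy as electronic energy at ωB97M-V/def2-TZVP on geometries from B3LYP-D3(BJ)/def2-SVP in the gas phase and every barrier as measured from the separated molecules. How do the orbitals of the two partners line up? Between the frontier orbitals, the gap from the HOMO of partner A to the LUMO of partner B at B3LYP-D3(BJ)/def2-SVP, 8.6 eV, is larger than the gap from the HOMO of partner B to the LUMO of partner A at B3LYP-D3(BJ)/def2-SVP, 4.8 eV. What does it cost to bend each partner into shape? The electronic distortion energy of partner B at B3LYP-D3(BJ)/def2-SVP in the gas phase, 6.8 kcal/mol, is smaller than that of partner A, 25.8 kcal/mol. Against that cost stands an electronic interaction energy of -21.6 kcal/mol between the two distorted partners at the transition state at B3LYP-D3(BJ)/def2-SVP in the gas phase. How high is the barrier? The calculation gives an 18.8 kcal/mol barrier at ωB97M-V/def2-TZVP//B3LYP-D3(BJ)/def2-SVP in the gas phase, in electronic energy, above the separated molecules. Where does the step end? Its end lies at a reaction energy of -31.5 kcal/mol at ωB97M-V/def2-TZVP//B3LYP-D3(BJ)/def2-SVP in the gas phase, in electronic energy, between the separate, relaxed molecules of the two sides.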